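In `C/[N:7]=[C:2](\C)[CH-:1][N+:9]#[C:8]c1ccccc1F>>C[n:7]1[c:2](C)[cH:1][n:9][c:8]1-c1ccccc1F`, a methyl group sits on N7, a second methyl group on C2, one hydrogen on C1 and a phenyl ring on C8, with fluorine on the ring carbon next to the point of attachment. The step drawn here, read from left to right, is a ring closure of a C-imidoyl nitrile ylide to an imidazole. The reactant is an open chain with N7, C2, C1, N9 and C8 in a row, N7 at one end and C8 at the other. N7 is doubly bonded to C2, C1 bears the formal negative charge, N9 bears the formal positive charge, and C8 is triply bonded to N9. The new bond is C8-N7, which joins the two ends of the chain. C2-N7 drops to a single bond, C1-C2 rises to a double bond, and the triple bond C8-N9 becomes a double bond in the Kekulé drawing of the product. The product is neutral, and its five-membered ring holds three carbons and two nitrogens. The level is B3LYP-D3(BJ)/def2-SVP throughout, and the kind of energy is electronic; the zero of every barrier is the reactant at its lowest located minimum; the geometries are those optimised in the gas phase, and a solvent model enters by single-point energies on them. In the gas phase this step's barrier is 1.8 kcal/mol; in a conductor-like polarizable continuum model of acetonitrile it is 4.0 kcal/mol, and the shift is +2.2 kcal/mol. Taking the 64 counted steps of the class together, the median of the shifts is +0.9 kcal/mol, and +0.4 kcal/mol to +1.3 kcal/mol is the span of eight in ten; this step is one of the counted; it lies above that span. If a further step of this class is in question, the barrier in the gas phase plus 0.9 kcal/mol serves as the estimate of the one in the conductor-like model of acetonitrile; the margin on that is 0.5 kcal/mol, the span's greatest distance from the median; the margin speaks of the shift alone and leaves open whether the continuum model is right; more than half of the median shift is margin here (0.5 kcal/mol of 0.9 kcal/mol): the direction carries to a further step, the size much less so. For the step at hand, 1.8 kcal/mol plus 0.9 kcal/mol gives 2.7 kcal/mol; the barrier computed in the conductor-like model of acetonitrile is 4.0 kcal/mol; the two lie 1.3 kcal/mol apart, outside the margin; had nothing been added, 2.2 kcal/mol would lie between the two.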